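What sits on the reacting atoms in `Cc1ccc(C(C)(C)[CH:2]=[O+:5][BH3-:4])cc1>>Cc1ccc(C(C)(C)[CH2:2][O:5][BH2:4])cc1`? C2 carries one hydrogen of its own, is doubly bonded to O5 and has a quaternary carbon as its neighbour. That neighbour bears two methyl groups and a benzene ring, and the ring has a further methyl group para to it. B4 bears three hydrogens, one of them H4.

As drawn, from left to right, this step is a hydride shift from boron to carbon in the Lewis adduct of a borane and a carbonyl compound.

What is the reactant, and where are its formal charges? It is a single molecule: an aldehyde whose oxygen, O5, is bonded to a boron with three hydrogens. As drawn, O5 carries a formal positive charge and B4 a formal negative charge. B4 has four neighbours, namely O5 and the three hydrogens, and O5 has two, C2 and B4.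

Which bonds change between the two drawings? H4-C2 forms and B4-H4 breaks, while C2-O5 drops to a single bond. The step has one reactant and one product, and both hold the same atoms.

What is new in the product, `[BH2:4][O:5][CH2:2]C(C)(C)c1ccc(C)cc1`? C2 is now a methylene carbon, with the former H4 as its second hydrogen. B4 bears two hydrogens and has three neighbours in all. O5 links B4 and C2 through two single bonds, and the drawing shows both atoms free of formal charge.

Which part of the molecule stays as it is? The benzene ring, its methyl group, the quaternary carbon and that carbon's two methyl groups appear alike on both sides of the arrow.

Electronic energies in the gas phase, barriers from the reactant at its lowest located minimum; both levels on geometries from B3LYP-D3(BJ)/def2-SVP. At M06-2X/def2-TZVP this step's barrier is 13.4 kcal/mol, at ωB97M-V/def2-TZVP 13.6 kcal/mol: a move by +0.2 kcal/mol. In its class, 30 steps computed alike, the same change comes to +0.1 kcal/mol in the median and to between -0.2 kcal/mol and +0.5 kcal/mol in eight of ten: this step lies inside that span. The class's median move, +0.1 kcal/mol, is small: what counts on a next step of this class computed alike is the allowance: the barrier at M06-2X/def2-TZVP with the median added came within 0.4 kcal/mol of the barrier at ωB97M-V/def2-TZVP in eight of ten or more of these steps. Tried on this step: 13.5 kcal/mol expected, 13.6 kcal/mol found at ωB97M-V/def2-TZVP: off by 0.1 kcal/mol, inside the allowance.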